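`c1ccc([C:7]#[N+:2][CH2-:9])cc1.COC(=O)C[C:3]#[CH:5]>>COC(=O)C[C:3]1=[CH:5][C:7](c2ccccc2)=[N:2][CH2:9]1`

`[CH:7]#[N+:2][CH2-:9].COC(=O)C[C:3]#[CH:5]>>COC(=O)C[C:3]1=[CH:5][CH:7]=[N:2][CH2:9]1`

Each of the two reactions drawn here, read from left to right, is a 1,3-dipolar cycloaddition of a nitrile ylide to an alkyne.

One change separates the two drawings: in the phenyl member C7 of the ylide carries a phenyl ring, in the hydrogen member a plain hydrogen atom. Everything else is shared. The ylide is a chain of three atoms, C7, N2 and C9. As drawn, C7 is triple-bonded to N2, which holds the formal positive charge, and C9 is a methylene end with the formal negative charge. The partner in both members is the same alkyne, a methyl ester with a terminal triple bond: C5 carries a hydrogen, and C3 carries a methylene group that links on to the ester group. Two bonds form, C7-C5 and C9-C3, joining the ends of the ylide to the two alkyne carbons. None breaks. C5-C3 goes from triple to double as drawn. The changed group stands directly on C7, an atom that gains a bond. Each product is a neutral five-membered ring of C3, C5, C7, N2 and C9. Inside the ring, C3 and C5 are joined by a double bond, and so are C7 and N2, while C9 is a methylene group between N2 and C3. The ester side chain hangs on C3 through its methylene group. In the phenyl member's product the phenyl ring stands on C7; in the hydrogen member's product C7 keeps its hydrogen.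

The numbers compared are barriers at B3LYP-D3(BJ)/def2-SVP in the gas phase; both members' barriers are counted from the separated molecules; no structure is optimised anew for the other kind of energy: geometries and harmonic frequencies are those of B3LYP-D3(BJ)/def2-SVP; at 1.0 kcal/mol or less a gap counts as too close to call; a free energy here means 298.15 K and an ideal gas at 1 atm for every molecule; two freely moving molecules have become one body at the saddle point, which trades translation and rotation for vibration, and the free energy counts this trade where the electronic energy does not. The phenyl member comes to a barrier of 4.7 kcal/mol in electronic energy, the hydrogen member to one of 5.7 kcal/mol: 1.0 kcal/mol apart, and so too close to call. In free energy one finds a barrier of 17.2 kcal/mol for the phenyl member and of 18.7 kcal/mol for the hydrogen member: the phenyl member has the lower barrier, by 1.5 kcal/mol. From electronic energy to free energy the phenyl member's barrier moves by +12.5 kcal/mol and the hydrogen member's by +13.0 kcal/mol; with its sign, as the hydrogen member's barrier less the phenyl member's, the gap reads +1.0 kcal/mol and then +1.5 kcal/mol: a move of 0.5 kcal/mol. Over 242 counted pairs, made of 245 reactions of this class, the sizes of the moves have these medians: 12.3 kcal/mol for a barrier, 0.5 kcal/mol for a gap; for eight of ten gaps the move is 1.0 kcal/mol or less; taken over the 167 pairs whose gap is called in electronic energy: the same order in free energy in 147, the other order in 1, too close to call in 19; this pair is among those counted. If a further pair of this class is in question, the gap in electronic energy stands for the gap in free energy, give or take 1.0 kcal/mol in eight cases of ten; a barrier by itself moves by 12.3 kcal/mol in the median, at least twice as far as a gap (0.5 kcal/mol); what is counted is what the change of the kind of energy does to a pair's gap, not the error of the harmonic treatment. This pair's own move of the gap, 0.5 kcal/mol, lies within the 1.0 kcal/mol that covers eight cases of ten; in electronic energy the two are too close to call; in free energy the phenyl member has the lower barrier.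

How often such an estimate holds was counted on some computed cases of the class; for further cases it may hold less often.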